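What can be read from the drawing alone, with no energy in hand? The step is `N#CC[N:6]=[N+:9]=[N-:3].CN(C)[C:1]#[C:5]C>>CN(C)[c:1]1[n:6](CC#N)[n:9][n:3][c:5]1C`. N6, the azide nitrogen that bears a substituent, carries a cyanomethyl group, while N3 at the other end of the chain carries none. On the triple bond, C1 bears a dimethylamino group and C5 a methyl group. Two bonds form, N6-C1 and N3-C5, and the product holds a ring of five atoms: C1, N6, N9, N3 and C5. As drawn, from left to right, this step is a 1,3-dipolar cycloaddition of an azide to an alkyne.

A barrier belongs to a level, and so do these structures: the saddle point and the minima on both sides were optimised at B3LYP-D3(BJ)/def2-SVP. Every other level below is a single point on those geometries. Two questions stay open. How high is the barrier at each level, and what does each level give for the reaction energy?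

Here the level is B3LYP-D3(BJ)/def2-SVP in the gas phase, energies are told in electronic energy and a barrier is measured from the complex of the two partners, save where something else is named. The calculation puts the saddle point at a 9.9 kcal/mol barrier in electronic energy above the complex of the two partners at B3LYP-D3(BJ)/def2-SVP in the gas phase. For the whole step it finds a -68.2 kcal/mol reaction energy in electronic energy between the minima at the two ends of the path at B3LYP-D3(BJ)/def2-SVP in the gas phase.

What does a level with another basis set make of these structures? Take B3LYP/6-31G(d). On those geometries it yields a 9.0 kcal/mol barrier in electronic energy above the complex of the two partners at B3LYP/6-31G(d)//B3LYP-D3(BJ)/def2-SVP in the gas phase. For the whole step it yields a -65.2 kcal/mol reaction energy in electronic energy between the minima at the two ends of the path at B3LYP/6-31G(d)//B3LYP-D3(BJ)/def2-SVP in the gas phase. From B3LYP-D3(BJ)/def2-SVP to B3LYP/6-31G(d)//B3LYP-D3(BJ)/def2-SVP the barrier, counted from the complex of the two partners, moves by 0.9 kcal/mol: the two values count as about the same; both barriers are in electronic energy in the gas phase.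

And B3LYP-D3(BJ)/6-31G(d), what does it give? The saddle point now stands at a 7.4 kcal/mol barrier in electronic energy above the complex of the two partners at B3LYP-D3(BJ)/6-31G(d)//B3LYP-D3(BJ)/def2-SVP in the gas phase. The two ends of the path are separated by a -69.4 kcal/mol reaction energy in electronic energy between the minima at the two ends of the path at B3LYP-D3(BJ)/6-31G(d)//B3LYP-D3(BJ)/def2-SVP in the gas phase. From B3LYP-D3(BJ)/def2-SVP to B3LYP-D3(BJ)/6-31G(d)//B3LYP-D3(BJ)/def2-SVP the barrier, counted from the complex of the two partners, falls by 2.5 kcal/mol; both barriers are in electronic energy in the gas phase.

What of M06-2X/6-31G(d)? On the same geometries it comes to a 13.5 kcal/mol barrier in electronic energy above the complex of the two partners at M06-2X/6-31G(d)//B3LYP-D3(BJ)/def2-SVP in the gas phase. The whole step comes to a -73.8 kcal/mol reaction energy in electronic energy between the minima at the two ends of the path at M06-2X/6-31G(d)//B3LYP-D3(BJ)/def2-SVP in the gas phase. From B3LYP-D3(BJ)/def2-SVP to M06-2X/6-31G(d)//B3LYP-D3(BJ)/def2-SVP the barrier, counted from the complex of the two partners, rises by 3.6 kcal/mol; both barriers are in electronic energy in the gas phase.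

Then PBE0-D3(BJ)/def2-SVP: what does it say of the saddle point? On those geometries it brings a 10.2 kcal/mol barrier in electronic energy above the complex of the two partners at PBE0-D3(BJ)/def2-SVP//B3LYP-D3(BJ)/def2-SVP in the gas phase. The two minima are separated by a -77.3 kcal/mol reaction energy in electronic energy between the minima at the two ends of the path at PBE0-D3(BJ)/def2-SVP//B3LYP-D3(BJ)/def2-SVP in the gas phase. From B3LYP-D3(BJ)/def2-SVP to PBE0-D3(BJ)/def2-SVP//B3LYP-D3(BJ)/def2-SVP the barrier, counted from the complex of the two partners, moves by 0.3 kcal/mol: the two values count as about the same; both barriers are in electronic energy in the gas phase.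

One level remains to be asked, ωB97M-V/def2-TZVP, and what does it report? The saddle point receives a 15.6 kcal/mol barrier in electronic energy above the complex of the two partners at ωB97M-V/def2-TZVP//B3LYP-D3(BJ)/def2-SVP in the gas phase. The whole step receives a -69.9 kcal/mol reaction energy in electronic energy between the minima at the two ends of the path at ωB97M-V/def2-TZVP//B3LYP-D3(BJ)/def2-SVP in the gas phase. From B3LYP-D3(BJ)/def2-SVP to ωB97M-V/def2-TZVP//B3LYP-D3(BJ)/def2-SVP the barrier, counted from the complex of the two partners, rises by 5.7 kcal/mol; both barriers are in electronic energy in the gas phase.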